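I start with `Brc1ccc(/[CH:7]=[CH:8]/[CH2:2][O:3][CH:9]=[CH2:5])cc1` and look at what sits on the reacting atoms. C7 carries the bromophenyl ring and is doubly bonded to C8. C8 is joined to the methylene C2. C2 hangs on O3. O3 carries a vinyl group, C9 and its end C5. The product is `Brc1ccc([C@@H:7]([CH2:5][CH:9]=[O:3])[CH:8]=[CH2:2])cc1`. So I can read off the changes. C5-C7 forms. O3-C2 breaks. C9-O3 rises to a double bond, the aldehyde. C2-C8 rises to a double bond, the new vinyl group. C5-C9 drops to a single bond. C8-C7 drops to a single bond. The six reacting atoms close a ring at the saddle point, and its shape is a chair.

What would one guess from the structures alone? The forecaster reasoned that the aryl ring on C7 stabilises the starting material through conjugation with the double bond. It reasoned that this conjugation would be lost once C7 is saturated, so the barrier should stand above that of an unsubstituted parent. The forecaster thought that the aryl group could steady developing radical or cationic character at C7 and so give part of that back. The forecaster judged the bromine to be a remote perturbation. The forecaster argued that trading the carbon-oxygen single bond for the aldehyde double bond should release energy, and it expected the lost conjugation to trim that release.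

Now I need numbers, and a convention comes with them: unless something else is named, an energy here is an electronic energy at ωB97M-V/def2-TZVP on geometries from B3LYP-D3(BJ)/def2-SVP in the gas phase, and a barrier is counted from the reactant at its lowest located minimum. For the climb to the chair the calculation gives a 33.6 kcal/mol barrier in electronic energy above the reactant at its lowest located minimum at ωB97M-V/def2-TZVP//B3LYP-D3(BJ)/def2-SVP in the gas phase. The blind forecast of 27.5 kcal/mol for the barrier in electronic energy above the reactant at its lowest located minimum at ωB97M-V/def2-TZVP//B3LYP-D3(BJ)/def2-SVP in the gas phase lies 6.1 kcal/mol under the calculated value. On the balance between the two sides, the blind forecast of -14.0 kcal/mol for the reaction energy in electronic energy between the separate, relaxed molecules of the two sides at ωB97M-V/def2-TZVP//B3LYP-D3(BJ)/def2-SVP in the gas phase lies 0.4 kcal/mol over the calculated value and counts as a hit.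

One saddle point, several barriers. I go through the kinds of energy. Zero-point energy is my next stop: going from electronic energy to electronic energy with zero-point energy at B3LYP-D3(BJ)/def2-SVP in the gas phase lowers the barrier, counted from the reactant at its lowest located minimum, by 1.5 kcal/mol. The enthalpy of activation is the heat content of the saddle point minus that of the reactant, thermal terms included. Here going from electronic energy to enthalpy at B3LYP-D3(BJ)/def2-SVP in the gas phase lowers the barrier, counted from the reactant at its lowest located minimum, by 1.9 kcal/mol. Then the free energy: going from electronic energy to free energy (harmonic, 1 atm) at B3LYP-D3(BJ)/def2-SVP in the gas phase moves the barrier, counted from the reactant at its lowest located minimum, by 0.3 kcal/mol, which counts as about the same. With the low modes treated separately and the other standard state, I arrive at a 32.8 kcal/mol barrier in free energy (low modes after Grimme, 1 M) above the reactant at its lowest located minimum at ωB97M-V/def2-TZVP//B3LYP-D3(BJ)/def2-SVP in the gas phase.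

I turn to the starting point of the count. Counting from the other zero, I get a 31.8 kcal/mol barrier in electronic energy above the minimum at the reactant end of the path at ωB97M-V/def2-TZVP//B3LYP-D3(BJ)/def2-SVP in the gas phase.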